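On seeing `O=C(c1ccccc1-n1cc(C2CC2)nn1)N1CC[C@@H]([OH:2])C1.CN(C)c1cc[n+:3]([C:8](C)=O)cc1.C[C:5](=O)[O-:6]>>C[C:8](=O)[O:2][C@@H]1CCN(C(=O)c2ccccc2-n2cc(C3CC3)nn2)C1.C[C:5](=O)[OH:6].CN(C)c1cc[n:3]cc1`, the forecaster thought of the alcohol oxygen O2 attacking the activated acetyl carbon C8 with the acetate pulling H2 away through O6. As drawn, the step is an acyl transfer from an acyl pyridinium ion to an alcohol, with a carboxylate taking the proton. The substrate `O=C(c1ccccc1-n1cc(C2CC2)nn1)N1CC[C@@H]([OH:2])C1` carries a hydroxyl group on a five-membered ring. O2 and H2 are the atoms of that hydroxyl group. In the acetyl dimethylaminopyridinium `C[C:8](=O)[n+:3]1ccc(N(C)C)cc1`, the carbonyl carbon C8 is bonded to the ring nitrogen N3, which bears the formal positive charge. The acetate `C[C:5](=O)[O-:6]` bears the formal negative charge on O6. The new bonds are O2-C8 and H2-O6, and the bonds lost are C8-N3 and O2-H2.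

The forecaster expected a tight ion pair in the gas phase. It reasoned that the acetate would sit against the charged ring and that this stabilisation would raise the barrier somewhat. The forecaster judged C8 strongly electrophilic because the pyridinium was an excellent leaving group. It thought that the pre-organised acetate would make the alcohol oxygen far more nucleophilic. The charges should collapse toward neutral products, and the forecaster inferred a strongly favourable driving force from that.

The forecaster then turned to the geometry. It reasoned that an alkoxide was a much stronger base than acetate, so a free alkoxide could not form. The proton should move substantially only once the new bond to C8 was well developed. H2 should therefore lie past the midpoint of its transfer and nearer O6 than O2. The forecaster expected O2-C8 to stay clearly longer than a bond in a tetrahedral intermediate. It argued that so reactive an electrophile need not approach extremely closely, and it reasoned that the proton transfer would need real bonding of O2 to C8.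

Coordinates and energies rest on the neural network potential OrbMol v2. The potential aims to copy ωB97M-V with def2-TZVPD. A small network trained on similar steps at the potential's target DFT level corrected the electronic energies. Barriers count from the reactant-side minimum, as gas-phase electronic energy; in that minimum the molecules lie together as one complex.

The calculation assigns the step a barrier of 9.5 kcal/mol, and the blind guess of 9.0 kcal/mol for the barrier proved 0.5 kcal/mol too low. The step as a whole comes with a -13.5 kcal/mol reaction energy from the first minimum to the last, where the products lie together as one complex. The start is one located arrangement of the partners, in one conformer, which need not be the lowest.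

Now the geometry, beginning with the bonds that break. The reactant shows a C8-N3 separation of 1.47 Å at the path's start and O2-H2 measuring 1.01 Å in the path's first minimum. The computed saddle point has a C8-N3 distance of 1.53 Å in the transition state and O2-H2 measuring 1.24 Å at the saddle. Wiberg bond orders come from GFN2-xTB. The same structure carries a C8-N3 bond order of 0.82 in the transition structure and an O2-H2 bond order of 0.34. For the new bonds and the carbon-oxygen bond of the acetate, the values there are an O2-C8 bond order of 0.32, an H2-O6 bond order of 0.49 and a C5-O6 bond order of 1.31.

The lengths of the new bonds remain. The ester linkage of the product shows O2-C8 of length 1.36 Å at the path's product end. The saddle-point structure has an O2-C8 distance of 1.94 Å at the saddle point, and the guess of 1.70 Å for O2-C8 ended up 0.24 Å too short. The proton on its new oxygen partner gives H2-O6 of length 0.98 Å in the path's last minimum. Its counterpart in the saddle-point structure is H2-O6 measuring 1.17 Å at the saddle. The guess of 1.15 Å for H2-O6 proved 0.02 Å too short. Zero-point energy is not part of the electronic energies, while a hydrogen moves in this step. The path ends with the pyridine off the carbon, and a shallow adduct in between cannot be ruled out at the reference level.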